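The bonds to be made and broken in `COc1ccccc1[C:7](=[S:8])[O:9][c:6]1ccccc1>>COc1ccccc1[C:7]([S:8][c:6]1ccccc1)=[O:9]` are C6-S8, which forms, and C6-O9, which breaks. As drawn, from left to right, this step is a 1,3 shift of an aryl group from oxygen to sulfur in O-aryl thiono compounds. The reactant, `COc1ccccc1[C:7](=[S:8])[O:9][c:6]1ccccc1`, is built around C7, a carbon with three neighbours: S8 through a double bond, O9 through a single bond, and a benzene ring through a single bond. That ring bears a methoxy group on the carbon adjacent to the one that holds C7. S8 is terminal, bonded to C7 alone. O9 bridges C7 and C6, and C6 is a ring carbon of an unsubstituted phenyl group, with O9 as its only neighbour outside that ring. Both atoms between which the phenyl group passes, O9 and S8, are attached to C7, and the chain O9, C7, S8 links them. In the product, `COc1ccccc1[C:7](=[O:9])[S:8][c:6]1ccccc1`, a thioester, S8 bridges C6 and C7 through single bonds, and O9 is a terminal carbonyl oxygen, double-bonded to C7. Both barriers are electronic energies in the gas phase, counted from the reactant at its lowest located minimum, on geometries from B3LYP-D3(BJ)/def2-SVP. This step's barrier reads 43.6 kcal/mol at M06-2X/def2-TZVP and 41.3 kcal/mol at ωB97M-V/def2-TZVP, a move by -2.3 kcal/mol. In its class the 253 steps computed alike have a median move of -2.6 kcal/mol; the middle eight tenths reach from -2.8 kcal/mol to -2.4 kcal/mol: this step lies over the upper end of that span. The class's median added to the barrier at M06-2X/def2-TZVP estimates the barrier at ωB97M-V/def2-TZVP for a next step computed alike, 0.2 kcal/mol being the allowance: in eight of ten cases or more a counted step stayed within the allowance. Left as they are, this step's two barriers are 2.3 kcal/mol apart; the sum with the median is 41.0 kcal/mol, 0.3 kcal/mol the distance left: outside the allowance. This step is itself among the 253 steps counted.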